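Let us start with what is drawn on the board. The reactant `[CH2:4]=[CH:6]/[CH:8]=[CH:9]\[C:1](=[CH2:5])OC` is an open chain of six carbon atoms, running C5, C1, C9, C8, C6, C4. C1 carries the methoxy group and a terminal methylene, C5. At the other end sits a second terminal methylene, C4, attached to C6. The middle double bond, C8-C9, has its two chain arms on the same side as drawn. The product `CO[C:1]1=[CH:9][CH:8]=[CH:6][CH2:4][CH2:5]1` is a six-membered ring with the methoxy group still on C1.

Which bonds have to change? One bond is new: C4-C5 forms and joins the two methylene ends. No bond is cut. C4-C6 drops to a single bond, and C1-C5 drops to a single bond. C8-C9 drops to a single bond too. In exchange, C6-C8 rises to a double bond, and C9-C1 rises to a double bond. With labels the whole step is `CO[C:1](/[CH:9]=[CH:8]\[CH:6]=[CH2:4])=[CH2:5]>>CO[C:1]1=[CH:9][CH:8]=[CH:6][CH2:4][CH2:5]1`.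

What would one say with only these drawings in hand? The forecaster reasoned that this should be a thermal ring closure of a triene in which the three double bonds shift while the ends join. It reasoned that the methoxy group stands on an inner carbon of the chain and would change the barrier only slightly. The forecaster assumed the usual barrier for an unsubstituted triene and expected a value just under it. The forecaster pictured a cyclic, delocalised saddle point and expected the transition state to be central. It expected a single saddle point with no intermediate, so the path should run in one stage.

Now we walk along the computed path, and we need two conventions. On energies: unless something else is named, an energy here is an electronic energy at B3LYP-D3(BJ)/def2-SVP in the gas phase, and a barrier is counted from the minimum at the reactant end of the path. On bonding: by bond order is meant the Wiberg bond order in the IAO basis, by charge the IAO charge.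

We watch the two methylene ends at the start of the stretch. There, 1% into the stretch of the path in which the bonds change, the electronic energy at B3LYP-D3(BJ)/def2-SVP in the gas phase stands at 7.7 kcal/mol above the minimum at the reactant end of the path; C4-C5 is 2.81 Å long (bond order 0.07).

Where is the top of the path? The calculation finds that the transition state lies at 45% of the stretch of the path in which the bonds change. On that position, the blind forecast that the transition state would be central does not hold: judged by how far the bond changes have come, the transition state is early.

How high is the top? Along this path we get a barrier of 18.5 kcal/mol in electronic energy above the minimum at the reactant end of the path at B3LYP-D3(BJ)/def2-SVP in the gas phase. Beside it, on the same geometries, stands a barrier of 22.3 kcal/mol in electronic energy above the minimum at the reactant end of the path at ωB97M-V/def2-TZVP//B3LYP-D3(BJ)/def2-SVP in the gas phase. For the height, then, the blind forecast of 29.0 kcal/mol for the barrier in electronic energy above the minimum at the reactant end of the path at B3LYP-D3(BJ)/def2-SVP in the gas phase came out 10.5 kcal/mol too high.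

Next we ask how the bond changes are spread over the path. The blind forecast that the path would run in one stage holds: along the path the bonds change in one stage.

Finally we look at the same pair of carbon atoms at the product end of the stretch. In the calculation, 99% into the stretch of the path in which the bonds change, the electronic energy at B3LYP-D3(BJ)/def2-SVP in the gas phase stands at 11.7 kcal/mol below the minimum at the reactant end of the path; C4-C5 is 1.67 Å long (bond order 0.96).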